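`[O-][N+](=O)c1cnc(n1CCS[C:7](=[S:9])[N:2]1[CH2:5][CH2:8][CH2:1][CH2:3][C@@H:4]1[CH2:6]C)C`

Every bond and the configuration at C4 stay the same on both sides of this step, and the whole change lies in how one ring folds. The molecule is `[O-][N+](=O)c1cnc(n1CCS[C:7](=[S:9])[N:2]1[CH2:5][CH2:8][CH2:1][CH2:3][C@@H:4]1[CH2:6]C)C`. The step is a piperidine ring leaving its chair. The ring runs C4-C3-C1-C8-C5 and closes through N2, which is bonded to both C5 and C4. A neural network potential named OrbMol v2 supplied both energies and geometries. Two groups sit on the moving ring. C4 carries an ethyl group, attached through C6, and N2 carries C7, the central carbon of a dithiocarbamate. C7 holds S9 by a double bond and a second sulfur by a single bond. From that sulfur an ethylene chain leads to a ring nitrogen of an imidazole bearing a methyl group and a nitro group. The imidazole stands apart from the piperidine, joined to it only through that chain and C7.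

The drawing leaves several matters open. Which chair does the ring start from, with the ethyl group axial or equatorial? Into what shape does it go? Does N2 keep its geometry along the way, and does the unit about N2-C7 stay flat? What does the climb cost, and how far above the start does the step end?

The chair is the one in which C6 on C4 is equatorial. The two minima are a chair and a twist-boat. The angle sum at N2 goes from about 355° in the chair to 355° at the transition state and to about 355° in the twist-boat. The departure from flat about N2-C7 is about 10° in the transition state.

Energies are gas-phase electronic energy, measured from the starting form, except where stated. The ring makes a climb of 7.8 kcal/mol in electronic energy to the saddle point, and the same step carries a free energy barrier of 7.8 kcal/mol at 298 K (Grimme's treatment of low modes). The path was traced from one starting conformer. The step ends 2.5 kcal/mol above its start in electronic energy. In free energy at 298 K the end lies at 2.2 kcal/mol against the start. The twist-boat faces a return barrier of 5.3 kcal/mol in electronic energy.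

Each energy here belongs to the path traced through these ring atoms. The potential imitates ωB97M-V with def2-TZVPD. The account stays with this single path from the starting chair. Other ways out of this chair, and the other chair, were not computed.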